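Which bonds have to be made and broken in `CC(C)(C)CN1CCC2(CC1)c1c(c[c:5]c(c1N(C2)c1ccccc1Nc1ccc(cn1)-c1ccc(C)cc1)OC[CH:2]=[CH2:1])Cl>>[CH:2]1COc2c3N(CC4(CCN(CC4)CC(C)(C)C)c3c(c[c:5]2[CH2:1]1)Cl)c1ccccc1Nc1ncc(-c2ccc(C)cc2)cc1`? The new bond is C1-C5, and no drawn bond breaks. C1 is the terminal methylene carbon of the allyl group, and C5 is the ring carbon that carries the radical in the reactant. C1-C2 falls to a single bond, and the drawn radical centre of the product is C2.

Which groups sit on or next to the reacting atoms? C5 has two ring neighbours: one carbon that bears the ether oxygen, and one that bears hydrogen and stands next to the carbon with the chlorine. C2 carries hydrogen and the methylene group joined to that oxygen. The oxygen and this methylene group therefore tie the alkene to the ring. The spiro piperidine with its neopentyl group and the arm with the pyridine hold none of the reacting atoms. Read left to right, the step is a six-membered ring closure by an aryl radical onto an allyl group.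

How far apart do C1 and C5 stand at the saddle point, and what has happened to C1-C2 there? The computed structure has a C1-C5 distance of 2.32 Å in the transition state, beside a C1-C2 separation of 1.34 Å in the transition state.

What do the two outer pictures give for comparison? The reactant has C1-C2 at 1.32 Å at the start of the path. The product has a C1-C5 length of 1.51 Å at the end of the path, beside C1-C2 of length 1.48 Å at the product end of the path.

How high is the barrier to this closure? Behind the energies and geometries stands a neural network potential named OrbMol v2. As a convention, energies are gas-phase electronic energy, measured from the minimum at the start of the path. For this step, the computation finds a barrier of 7.2 kcal/mol. A single starting conformer lies behind the barrier.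

And what is the energy balance of the whole step? The closure comes with a reaction energy that comes to -38.5 kcal/mol from the first minimum to the last. The potential aims to copy ωB97M-V/def2-TZVPD.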